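Start at the axis in each drawing: a carbonyl carbon sitting on a ring nitrogen, with the carbonyl oxygen swinging from one flank of that ring to the other. The step, each time, is a rotation around the carbon-nitrogen bond in a tertiary amide. The first example is `c1c(cc2[nH]c(nc2c1)N([C@@H]1C[CH2:1][N:5]([C:3](=[O:4])C)[CH2:2]1)C)NC(=O)CCc1ccc(C(F)(F)F)cc1`, compound P, where C3-N5 ties an acetyl group to the nitrogen of a five-membered ring. The source of both geometries and energies is a neural network potential, OrbMol v2. The second is `c1cc(Br)c[c:7]([C:11](=[O:10])[N:8]2[C@@H:6](c3ccc(OC)cc3C[CH2:9]2)/C=C/c2ccc(OC)cc2)c1`, compound Q, where C11-N8 sits on a six-membered ring fused to a methoxy-bearing benzene ring, and C11 holds a bromine-bearing benzene ring through C7. Shared at the axis: a ring nitrogen with two ring carbons beside it, plus a carbonyl carbon as its third neighbour. The differences start at that same spot. N5 has methylene carbons on both flanks, C1 and C2, whereas N8 has methylene C9 on one flank and, on the other, C6, a ring carbon with one hydrogen and a methoxyphenyl alkenyl arm. C3 bears a methyl group where C11 bears an aromatic ring. Now follow the oxygen and note which ring carbon shares its side. The side of O4 of compound P is held by C2 in the starting form and by C1 in the final form. The side of O10 of compound Q is held by C6 in the starting form and by C9 in the final form. Next, read the axis itself at all three points. At the top of the barrier C3-N5 of compound P comes to 1.45 Å; it is 1.36 Å in the starting form and 1.36 Å in the final form. At the top of the barrier C11-N8 of compound Q comes to 1.44 Å; it is 1.38 Å in the starting form and 1.39 Å in the final form. OrbMol v2 imitates ωB97M-V with def2-TZVPD. C11-C7 of compound Q turns as well on the way. The zero is the first minimum, with gas-phase electronic energy. The two climbs give a 16.1 kcal/mol barrier for compound P and a saddle point 7.5 kcal/mol above the start for compound Q. A single starting conformer stands behind each barrier. The end minus the start of compound P is 0.9 kcal/mol, too little to call one the lower. Each molecule has a single computed transition state here, and more may exist. The end of compound Q lies at 0.3 kcal/mol against the start, which counts as level. Compound Q passes over a barrier 8.6 kcal/mol lower than that of compound P. Put the two drawings side by side once again: methyl against aromatic ring on the carbonyl, five-membered against six-membered ring on the nitrogen. These are different molecules, so a gap in barrier need not come from the axis alone.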